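`C[C:1](C)=[O+:4][O-:9].CCCCC[SH:8]`

On this board, C1-S8 and O9-H8 have to form and S8-H8 has to break, in the reaction `C[C:1](C)=[O+:4][O-:9].CCCCC[SH:8]>>CCCCC[S:8][C:1](C)(C)[O:4][OH:9]`. Let us read the partners one at a time. On the left stands the carbonyl oxide `C[C:1](C)=[O+:4][O-:9]`: C1 carries two methyl groups and a double bond to O4, O4 bears the formal positive charge, and O9, bonded to O4, bears the formal negative charge. Beside it stands the thiol `CCCCC[SH:8]`, with a pentyl chain and H8 on S8. On the right we have one molecule, `CCCCC[S:8][C:1](C)(C)[O:4][OH:9]`, in which C1 holds S8, O4 and both methyl groups, and O9, still bonded to O4, now carries H8. Reading the two sides against each other, C1-O4 drops to a single bond. S8 goes to C1 and H8 goes to O9.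

The step drawn here, read from left to right, is an addition of the S-H bond of a single thiol molecule across a carbonyl oxide, computed in the gas phase.

As we walk along the path, energies are given in electronic energy at B3LYP-D3(BJ)/def2-SVP in the gas phase and a barrier is counted from the complex of the two partners, unless something else is named. Bond orders are Wiberg bond orders in the IAO basis and charges are IAO charges. The path runs in one stage.

Where on the way does the transition state lie? The transition state lies at 31% of the stretch of the path in which the bonds change. How high does the path reach there? The calculation puts the climb at a barrier of 3.2 kcal/mol in electronic energy above the complex of the two partners at B3LYP-D3(BJ)/def2-SVP in the gas phase. Beside it we write a barrier of 5.5 kcal/mol in electronic energy above the complex of the two partners at ωB97M-V/def2-TZVP//B3LYP-D3(BJ)/def2-SVP in the gas phase.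

How far have the bond changes come at that saddle point? Judged by how far the bond changes have come at the transition state, 24% on average (under 40% early, over 60% late), the transition state is early; the per cent of the stretch says where it lies on the way, which is another measure. Of the two bonds at H8, which has come further at the transition state, O9-H8 or S8-H8? At the transition state, O9-H8 and S8-H8 are about equally far along. Do these two bonds change together or one after the other along the path? Along the path O9-H8 and S8-H8 change together. And where does each of C1-S8, O9-H8 and S8-H8 reach half of its change? C1-S8 reaches half of its change at 43% of the stretch of the path in which the bonds change, O9-H8 reaches half of its change at 39% of that stretch, and S8-H8 reaches half of its change at 39% of that stretch.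

Keeping our eyes on H8 between S8 and O9, we note that the point at 49% of the stretch of the path in which the bonds change has an electronic energy at B3LYP-D3(BJ)/def2-SVP in the gas phase of 6.3 kcal/mol below the complex of the two partners, with 2.52 Å for C1-S8 (bond order 0.57), 1.03 Å for O9-H8 (0.67), 1.92 Å for S8-H8 (0.24). Turning to C1 and S8 along with H8, we write up that the point at 96% of that stretch has an energy of -24.8 kcal/mol, with 2.01 Å for C1-S8 (bond order 0.87), 0.99 Å for O9-H8 (0.78), 2.18 Å for S8-H8 (0.11).

The path goes on beyond the point at 96% of that stretch: the energy there is still 5.2 kcal/mol above the minimum at the product end of the path. The calculation finds a reaction energy that comes to -30.0 kcal/mol in electronic energy between the minima at the two ends of the path at B3LYP-D3(BJ)/def2-SVP in the gas phase.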